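`C[N:6]([CH:7]=[O:4])[Si:9](C)(C)C>>C/[N:6]=[CH:7]/[O:4][Si:9](C)(C)C`

`C[N:6]([C:7](C1CC1)=[O:4])[Si:9](C)(C)C>>C/[N:6]=[C:7](\C1CC1)[O:4][Si:9](C)(C)C`

The two reactions drawn here belong to one class: read from left to right, each is a 1,3-shift of a silyl group from nitrogen to oxygen.

The single change between the two structures lies on C7: the hydrogen member carries a hydrogen atom there, and the cyclopropyl member carries a cyclopropyl group. That group is a saturated ring of three carbon atoms, attached through one ring carbon. All other atoms are common to both reactions. Each reactant is an amide with a trimethylsilyl group on nitrogen: N6 bears a methyl group, the silicon atom Si9 and the carbonyl carbon C7, and C7 is doubly bonded to O4. The hydrogen member starts from a formamide, the cyclopropyl member from a cyclopropanecarboxamide. In both reactions Si9-O4 forms and Si9-N6 breaks. In the same step N6-C7 rises to a double bond and C7-O4 drops to a single bond. The varied group sits on C7, which is an end of neither the bond that forms nor the bond that breaks; C7 is bonded directly to N6 and O4, so the group stands one bond from each. The products are silyl imidates: N6 bears the methyl group and is doubly bonded to C7, and C7 carries the varied group and O4, which bears the trimethylsilyl group.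

Both members' barriers are counted from the reactant at its lowest located minimum; every barrier below is computed at B3LYP-D3(BJ)/def2-SVP in the gas phase; which barrier is the lower is said only for gaps over 1.0 kcal/mol; the geometries come from B3LYP-D3(BJ)/def2-SVP for both kinds of energy, the harmonic frequencies from the same level; a zero-point-corrected energy holds the electronic energy and the zero-point energy of the harmonic vibrations. The barriers in electronic energy are 21.4 kcal/mol for the hydrogen member and 17.2 kcal/mol for the cyclopropyl member; the gap is 4.2 kcal/mol, and the lower barrier is the cyclopropyl member's. In the zero-point-corrected energy the calculation gives 20.8 kcal/mol for the hydrogen member and 16.4 kcal/mol for the cyclopropyl member: the two lie 4.4 kcal/mol apart, and the cyclopropyl member has the lower barrier. Between electronic energy and the zero-point-corrected energy the two barriers move by -0.6 kcal/mol (the hydrogen member) and -0.8 kcal/mol (the cyclopropyl member); with its sign, as the cyclopropyl member's barrier less the hydrogen member's, the gap reads -4.2 kcal/mol and then -4.4 kcal/mol: a move of 0.2 kcal/mol. With 244 pairs of 171 reactions of this class counted, barriers move by 0.5 kcal/mol in the median, gaps by 0.2 kcal/mol, each taken without its sign; in eight of ten pairs the gap moves by 0.3 kcal/mol at most; where the gap is called in electronic energy, in 162 pairs, the order holds in the zero-point-corrected energy in 151, turns in none and is too close to call in 11; this pair is one of those counted. With a further pair of the class in view, the gap in the zero-point-corrected energy is usually found within 0.3 kcal/mol of the gap in electronic energy; the barriers themselves move at least twice as far: 0.5 kcal/mol in the median against 0.2 kcal/mol; what is counted is what the change of the kind of energy does to a pair's gap, not the error of the harmonic treatment. Worked on this pair: a move of 0.2 kcal/mol, within the allowance of 0.3 kcal/mol; the cyclopropyl member has the lower barrier in electronic energy and in the zero-point-corrected energy alike: the order holds.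

How often such an estimate holds was counted on some computed cases of the class; for further cases it may hold less often.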